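`Br/[CH:1]=[CH:4]/[CH:3]=[CH:2]/CCC[CH:6]=[CH2:5]`

Two bonds have to form, C2-C6 and C1-C5, and we read them off the step on the board: `Br/[CH:1]=[CH:4]/[CH:3]=[CH:2]/CCC[CH:6]=[CH2:5]>>Br[C@@H:1]1[CH2:5][C@@H:6]2CCC[C@@H:2]2[CH:3]=[CH:4]1`. No atom leaves the molecule. C2-C3 drops to a single bond, C4-C1 drops to a single bond, C6-C5 drops to a single bond, and C3-C4 rises to a double bond. The bromine stays on C1, and three methylene groups link C2 to C6. The product carries a five-membered ring fused to a six-membered ring. As drawn, from left to right, this step is an intramolecular Diels-Alder reaction. At the saddle point the ring fusion is cis.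

How high does this saddle point stand above the reactant? How many numbers can carry the name "the barrier"? And where does each one land when we change the kind of energy, and then the level?

We need a convention before we write anything down: unless something else is named, an energy here is an electronic energy at ωB97M-V/def2-TZVP on geometries from B3LYP-D3(BJ)/def2-SVP in the gas phase and a barrier is counted from the reactant at its lowest located minimum. On that footing the calculation gives a 26.5 kcal/mol barrier above the reactant at its lowest located minimum, in electronic energy at ωB97M-V/def2-TZVP//B3LYP-D3(BJ)/def2-SVP in the gas phase.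

Now we walk through the kinds of energy, one at a time. Zero-point energy is the vibrational energy that a molecule keeps even in its lowest vibrational state. With that term included we get a 27.5 kcal/mol barrier above the reactant at its lowest located minimum, in electronic energy with zero-point energy at ωB97M-V/def2-TZVP//B3LYP-D3(BJ)/def2-SVP in the gas phase. Enthalpy brings us to a 26.0 kcal/mol barrier above the reactant at its lowest located minimum, in enthalpy at ωB97M-V/def2-TZVP//B3LYP-D3(BJ)/def2-SVP in the gas phase. Next comes free energy, and its harmonic form gives a 30.8 kcal/mol barrier above the reactant at its lowest located minimum, in free energy (harmonic, 1 atm) at ωB97M-V/def2-TZVP//B3LYP-D3(BJ)/def2-SVP in the gas phase. The low modes then get their own treatment, and we read a 29.6 kcal/mol barrier above the reactant at its lowest located minimum, in free energy (low modes after Grimme, 1 atm) at ωB97M-V/def2-TZVP//B3LYP-D3(BJ)/def2-SVP in the gas phase. Now we change the standard state, and the harmonic treatment gives a 30.8 kcal/mol barrier above the reactant at its lowest located minimum, in free energy (harmonic, 1 M) at ωB97M-V/def2-TZVP//B3LYP-D3(BJ)/def2-SVP in the gas phase. The low-mode treatment gives a 29.6 kcal/mol barrier above the reactant at its lowest located minimum, in free energy (low modes after Grimme, 1 M) at ωB97M-V/def2-TZVP//B3LYP-D3(BJ)/def2-SVP in the gas phase.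

Next we hold the geometries still and change only the method. With the saddle point and the minima on both sides kept as optimised at B3LYP-D3(BJ)/def2-SVP, the barrier in electronic energy above the reactant at its lowest located minimum in the gas phase comes to 21.6 kcal/mol at B3LYP-D3(BJ)/def2-SVP, 28.6 kcal/mol at B3LYP/6-31G(d), 24.2 kcal/mol at B3LYP-D3(BJ)/def2-TZVP and 26.5 kcal/mol at ωB97M-V/def2-TZVP. We also read two of these against the level that made the geometries. With B3LYP-D3(BJ)/def2-SVP as the reference, B3LYP/6-31G(d)//B3LYP-D3(BJ)/def2-SVP gives a barrier, counted from the reactant at its lowest located minimum, that is 7.0 kcal/mol higher, in electronic energy in the gas phase. With B3LYP-D3(BJ)/def2-SVP as the reference, B3LYP-D3(BJ)/def2-TZVP//B3LYP-D3(BJ)/def2-SVP gives a barrier, counted from the reactant at its lowest located minimum, that is 2.6 kcal/mol higher, in electronic energy in the gas phase.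

Where does the step lead? The step has a -39.2 kcal/mol reaction energy between the minima at the two ends of the path, in electronic energy at B3LYP-D3(BJ)/def2-SVP in the gas phase. The step shows a -42.8 kcal/mol reaction energy between the minima at the two ends of the path, in electronic energy at ωB97M-V/def2-TZVP//B3LYP-D3(BJ)/def2-SVP in the gas phase.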